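The bonds to make and break can be read from `C/[N:3]=[N+:5](\C)[N-:4]C(=O)C(F)(F)F.[CH:7]#[CH:2]>>C[N:3]1[N:5](C)[N:4](C(=O)C(F)(F)F)[CH:2]=[CH:7]1`: N3-C7 and N4-C2 are the two new bonds, N3-N5 drops to a single bond, C7-C2 drops to a double bond, and nothing is cut outright. The step drawn here, read from left to right, is a 1,3-dipolar cycloaddition of an azimine to an alkyne.

The azimine, `C/[N:3]=[N+:5](\C)[N-:4]C(=O)C(F)(F)F`, is an open chain of three nitrogens, N3, N5 and N4, with N5 in the middle. N3 carries a methyl group and is double-bonded to N5. N5 carries the second methyl group and the formal positive charge. N4 carries the formal negative charge and a trifluoroacetyl group, whose carbonyl carbon is bonded directly to N4 and whose other carbon holds three fluorines. The alkyne, `[CH:7]#[CH:2]`, is the bare parent: two carbons, C7 and C2, joined by a triple bond, each with one hydrogen and no other substituent. The two ends of the nitrogen chain are the atoms that take up the alkyne: N3 bonds to C7, and N4 bonds to C2. The middle nitrogen, N5, gains no new partner. N5-N4 is drawn as a single bond on both sides.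

The product, `C[N:3]1[N:5](C)[N:4](C(=O)C(F)(F)F)[CH:2]=[CH:7]1`, is new in its ring of five atoms, three nitrogens in a row closed by two carbons, with a double bond between C2 and C7 and no formal charges left. N3 and N5 each bear a methyl group, N4 bears the trifluoroacetyl group, and C2 and C7 each bear one hydrogen.

Gas phase, electronic energies, barriers from the separated molecules; the geometries come from B3LYP-D3(BJ)/def2-SVP. This step's barrier reads 6.5 kcal/mol at B3LYP-D3(BJ)/def2-SVP and 11.6 kcal/mol at B3LYP-D3(BJ)/def2-TZVP, a move by +5.1 kcal/mol. The 255 steps of its class computed alike show +5.2 kcal/mol in the median for that change, eight of ten between +3.7 kcal/mol and +6.3 kcal/mol: this step lies inside that span. What to allow for on a next step of this class computed alike: 1.5 kcal/mol around the barrier at B3LYP-D3(BJ)/def2-SVP with the class's median added, as in eight of ten or more of these steps. This step's own sum, 11.7 kcal/mol, misses its barrier at B3LYP-D3(BJ)/def2-TZVP by 0.1 kcal/mol: within the allowance.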